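Read as drawn, the reaction is `[cH:6]1[cH:2][n:8][n:3][cH:5][n:7]1.CN(C)[CH:9]=[CH2:1]>>CN(C)[C@@H:9]1[C@@H:5]2[N:3]=[N:8][C@@H:2]([CH:6]=[N:7]2)[CH2:1]1`. The step drawn here, read from left to right, is a Diels-Alder reaction of an azine with an alkene.

On the alkene, C9 carries a dimethylamino group and one hydrogen, while C1 is a methylene end with two hydrogens and no other substituent. The azine is a six-membered ring of three carbons and three nitrogens, and each of its carbons, C2, C5 and C6, carries one hydrogen and no other group. The nitrogens are N3, N7 and N8: N3 and N8 are bonded to each other, and N7 stands between C5 and C6. C5 has two ring nitrogens as neighbours, N3 and N7; C2 has one, N8, and its other ring neighbour is C6. C2 and C5 lie opposite each other across the ring, and these are the two atoms of the azine that gain a new bond to carbon.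

Two bonds form, C2-C1 and C5-C9, and none breaks. The methylene end of the alkene is joined to C2, and the carbon with the dimethylamino group to C5. In the alkene, C1-C9 drops to a single bond. In the ring, C2-N8, N3-C5, C6-C2 and C5-N7 each drop to a single bond. N8-N3 rises to a double bond, as does C6-N7.

The product is bicyclic, with C2 and C5 as its bridgeheads, each bearing one hydrogen. Three two-atom bridges link them: N3 and N8, joined by a double bond; C6 and N7, joined by a double bond; and C1 and C9, joined by a single bond, with C9 still holding the dimethylamino group.

B3LYP-D3(BJ)/def2-SVP, gas phase, for energies, geometries and harmonic frequencies alike; in this class two molecules meet at the saddle point, and both barriers count from the separated molecules. Added here is the change in zero-point energy, the energy that a molecule's vibrations keep even at absolute zero. 12.4 kcal/mol in electronic energy, 14.1 kcal/mol with zero-point energy: a correction of +1.7 kcal/mol. 223 reactions counted for the class: a median correction of +1.8 kcal/mol, four in five between +1.5 kcal/mol and +2.1 kcal/mol. A margin of 0.3 kcal/mol around the electronic barrier plus 1.8 kcal/mol took in at least four in five of these reactions: keep it for a further reaction. For this reaction the sum is 14.2 kcal/mol, the computed barrier 14.1 kcal/mol: a gap of 0.1 kcal/mol, inside the margin.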